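Student: How do I read this step from its structures, and what do I take from its barrier?

Tutor: Start with what sits at the reacting atoms in `C=CC[N+:8](=[CH2:7])[O-:2].C[C:3](C(F)(F)F)=[CH2:9]>>C=CC[N:8]1[CH2:7][C@:3](C)(C(F)(F)F)[CH2:9][O:2]1`. In the nitrone, N8 bears an allyl group, the methylene end C7 through a double bond, and the oxygen O2; N8 carries a positive formal charge and O2 a negative one. In the alkene, C3 bears a methyl group and a trifluoromethyl group, and its double bond runs to the methylene end C9.

The step drawn here, read from left to right, is a 1,3-dipolar cycloaddition of a nitrone to an alkene.

Each molecule brings two reacting ends: C7 and O2 in the nitrone, C3 and C9 in the alkene. C7-C3 forms as a new carbon-carbon bond, and O2-C9 forms as a new carbon-oxygen bond. C7-N8 drops to a single bond. C3-C9 drops to a single bond. The product has a new five-membered ring of N8, C7, C3, C9 and O2, and it carries no formal charges. C3 now bears four different groups: the methyl group, the trifluoromethyl group, C7 and C9.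

Measured from the separated molecules, the two barriers share one level, B3LYP-D3(BJ)/def2-SVP in the gas phase, which also gave geometries and harmonic frequencies; in this class two molecules meet at the saddle point. To the electronic barrier is added the change in zero-point energy, the energy that a molecule's vibrations keep even at absolute zero. This step's barrier is 7.0 kcal/mol in electronic energy and 8.6 kcal/mol with zero-point energy: a correction of +1.6 kcal/mol. 319 steps of the class are counted: their median correction is +1.6 kcal/mol, and four of five run from +1.2 kcal/mol to +1.9 kcal/mol; this step's correction lies inside that range. Adding 1.6 kcal/mol to the electronic barrier of each of these steps gave the one with zero-point energy to within 0.4 kcal/mol in at least four cases in five: the margin to keep. Applied here the rule yields 8.6 kcal/mol, the calculation 8.6 kcal/mol; that leaves 0.0 kcal/mol, which is inside the margin. The transition state computed for this step is the endo one; the exo one lies lower in energy. Endo and exo go by the alkene's methyl group here, and not by its trifluoromethyl group.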